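`C[C:4]1([N+:5](C)(C)[O-:8])CC[CH2:2]1>>C[C:4]1=[CH:2]CC1.C[N:5](C)[OH:8]`

`CC(C)[C:4]1([N+:5](C)(C)[O-:8])CC[CH2:2]1>>CC(C)[C:4]1=[CH:2]CC1.C[N:5](C)[OH:8]`

The two reactions drawn here belong to one class: read from left to right, each is a Cope elimination.

Both members start from a cyclobutane that carries an amine oxide on one ring carbon. The four-membered carbon ring, the two methyl groups on the nitrogen and the oxygen of the amine oxide are common to the methyl member and the isopropyl member. In each reactant, C4 is the ring carbon that bears N5; N5 carries the formal positive charge, and O8, bonded to it, the formal negative charge. C2 is a ring neighbour of C4 and holds H2. In each reaction H2-O8 forms, H2-C2 breaks, C4-N5 breaks, and C2-C4 rises to a double bond. The one group that differs stands on C4: the methyl member has a methyl group there, the isopropyl member an isopropyl group. This group sits directly on a reacting atom, one end of the breaking C4-N5 bond. The products are a cyclobutene, with the varied group on one carbon of the double bond, and dimethylhydroxylamine, with the former H2 on O8.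

Either member's barrier starts from the reactant at its lowest located minimum; which barrier is the lower is said only for gaps over 1.0 kcal/mol; each structure is the one optimised in the gas phase, with the solvent model added by a single-point calculation; the barriers are given in electronic energy, all of them at B3LYP-D3(BJ)/def2-SVP.

For the methyl member the barrier in the gas phase is 23.5 kcal/mol, for the isopropyl member it is 17.9 kcal/mol: the two lie 5.6 kcal/mol apart, and the isopropyl member has the lower barrier.

In a conductor-like polarizable continuum model of acetonitrile one finds a barrier of 27.9 kcal/mol for the methyl member and of 22.2 kcal/mol for the isopropyl member: the two lie 5.7 kcal/mol apart, and the isopropyl member has the lower barrier.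

The methyl member's barrier moves by +4.4 kcal/mol from the gas phase to the conductor-like model of acetonitrile, the isopropyl member's by +4.3 kcal/mol; the gap between the two, counted as the isopropyl member's barrier less the methyl member's, changes from -5.6 kcal/mol to -5.7 kcal/mol, by 0.1 kcal/mol.

With 65 pairs of 82 reactions of this class counted, by size, the median move is 4.2 kcal/mol for a barrier and 1.3 kcal/mol for a gap, and eight gaps of ten move by 2.5 kcal/mol or less; of the 57 pairs with a called gap in the gas phase the order is the same in the conductor-like model of acetonitrile for 38, the other way round for none and too close to call for 19; this pair is one of those counted.

With a further pair of the class in view, the gap in the gas phase carries over to the conductor-like model of acetonitrile as it is, within 2.5 kcal/mol in eight cases of ten; a single barrier is another matter: its median move, 4.2 kcal/mol, is at least twice the gap's, 1.3 kcal/mol; what is counted is what the change of medium does to a pair's gap, not the error of the continuum model.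

For this pair the gap's move is 0.1 kcal/mol: within the 2.5 kcal/mol that covers eight cases of ten; the order of the two holds, with the isopropyl member the lower in the gas phase as in the conductor-like model of acetonitrile.

How often such an estimate holds was counted on some computed cases of the class; for further cases it may hold less often.

B3LYP-D3(BJ)/def2-SVP puts the gas-phase barriers too low: on the same geometries ωB97M-V/def2-TZVP gives 33.6 kcal/mol for the methyl member and 27.9 kcal/mol for the isopropyl member.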